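Which bonds have to be made and broken in `O=[C:2]1[C@@H:8]2C[C@H](c3cccc(Cl)c3)[C@@H:5]([CH:1]=[CH:9]2)[O:4]1>>O=[C:2]=[O:4].Clc1cccc([C@H]2C[CH:8]=[CH:9][CH:1]=[CH:5]2)c1`? The step drawn here, read from left to right, is a retro-Diels-Alder loss of carbon dioxide from the bicyclic adduct of a 2-pyrone and an alkene. Two bonds break, C8-C2 and C5-O4, and no bond forms between atoms that stand apart on the left. The left side is one molecule, a bicyclic lactone. Its six-membered carbon ring runs through C8, C9, C1 and C5, then through a carbon that carries a chlorophenyl group and a methylene carbon that closes back to C8. The chlorine stands meta on the aryl ring. An ester bridge spans that carbon ring: C2, which carries the carbonyl oxygen, is bonded to C8, and O4 is bonded to C5. C8 and C5 are the two bridgeheads, each with one hydrogen. Of the three stereocentres drawn on the left, those at C8 and C5 are gone on the right. The right side is two molecules. One is carbon dioxide, made of C2, O4 and the carbonyl oxygen, and in it O4-C2 rises to a double bond. The other is a cyclohexadiene that still carries the chlorophenyl group. Its diene spans C8, C9, C1 and C5: C8-C9 rises to a double bond, C1-C5 rises to a double bond, and C9-C1 drops to a single bond. Throughout this class one molecule becomes two; energies, geometries and harmonic frequencies alike come from B3LYP-D3(BJ)/def2-SVP, gas phase; each reaction energy is the difference between the separate, relaxed molecules of the two sides: what the product side has, less what the reactant side has; each species counts as an ideal gas at 1 atm, 298.15 K. This step has an electronic reaction energy of -3.7 kcal/mol; in free energy it stands at -19.0 kcal/mol: a correction of -15.3 kcal/mol. The entropy term alone comes to -12.9 kcal/mol: two molecules move and turn freely where one did, and what was vibration is now free motion; the rest of the correction, -2.4 kcal/mol, is zero-point energy and thermal enthalpy. Across all classes, over 8,144 computed steps in which one molecule becomes two (none larger than 24 non-hydrogen atoms), the corrections have their median at -15.1 kcal/mol; -17.1 kcal/mol to -13.3 kcal/mol holds four in five; so a step of no known class is estimated by its electronic reaction energy less 15.1 kcal/mol, with 2.0 kcal/mol as the margin. The margin is too narrow for some kinds of splitting, though, which take off about 18 kcal/mol. Narrowed to this class (384 counted steps) the median correction is -15.2 kcal/mol and four in five fall between -15.6 kcal/mol and -14.8 kcal/mol; this step lies inside that range. Knowing the class sharpens the estimate: take 15.2 kcal/mol off the electronic reaction energy of a further step to reach the one in free energy, margin 0.4 kcal/mol, that range's farthest reach from its median; such a margin covers the correction alone and says nothing of how accurate either reaction energy is. Here the rule by the count of molecules yields -18.8 kcal/mol and the calculation -19.0 kcal/mol: a gap of 0.2 kcal/mol, inside that rule's margin of 2.0 kcal/mol. By the class's rule the estimate is -3.7 kcal/mol less 15.2 kcal/mol, or -18.9 kcal/mol: a gap of 0.1 kcal/mol to the computed -19.0 kcal/mol, inside that rule's margin of 0.4 kcal/mol; of the two the class's rule lands nearer.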